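The interest in this case lies at one ring carbon. The starting structure, `C[C@@:3]1(C(F)(F)C(F)(F)F)[CH:9]=[CH:5][CH2:1]1`, is a cyclobutene, a four-membered ring with one double bond. C3 is a quaternary ring carbon: it bears a methyl group and a pentafluoroethyl group, and its ring neighbours are the alkene carbon C9 and the methylene carbon C1. The second alkene carbon, C5, joins C9 to C1.

The change is drawn in full as `C[C@@:3]1(C(F)(F)C(F)(F)F)[CH:9]=[CH:5][CH2:1]1>>C/[C:3](C(F)(F)C(F)(F)F)=[CH:9]\[CH:5]=[CH2:1]`. C3-C1 breaks, C3-C9 rises to a double bond, C5-C1 rises to a double bond, and C9-C5 drops to a single bond. These four changes are common to both paths, which part in the geometry of the C3-C9 double bond of the product. The E-alkene path ends in `[CH2:1]=[CH:5]/[CH:9]=[C:3](\C)C(F)(F)C(F)(F)F`, the Z-alkene path in `[CH2:1]=[CH:5]/[CH:9]=[C:3](/C)C(F)(F)C(F)(F)F`. As drawn, the methyl group of the E-alkene stands cis to C5, and in the Z-alkene the pentafluoroethyl group takes that position.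

The forecaster reasoned that the two paths were the two conrotatory senses of one thermal ring opening. It reasoned that the E-alkene path would turn the pentafluoroethyl group outward and the methyl group inward toward C5, and that the Z-alkene path would reverse those roles. The forecaster argued that an inward pentafluoroethyl group would press on the hydrogen of C5 (a mistake, since it is the C1 methylene that an inward group crowds as the ring opens) and that its fluorines would sit against the rising pi density of the breaking bond. On the forecaster's view, outward rotation should relieve both problems. The methyl group would also favour the outer position, but the forecaster judged that its inward penalty would be the moderate one. The forecaster expected that the E-alkene path would have the lower barrier. It reasoned that the gap would fall short of the full outward preference of the fluorinated group, since the methyl group would pay part of it back.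

Throughout, energies are given in electronic energy at ωB97M-V/def2-TZVP//B3LYP-D3(BJ)/def2-SVP in the gas phase, unless something else is named, and a barrier is counted from the reactant at its lowest located minimum. On the ordering of the two paths, the blind forecast that the E-alkene path would have the lower barrier does not hold: the barrier in electronic energy above the reactant at its lowest located minimum at ωB97M-V/def2-TZVP//B3LYP-D3(BJ)/def2-SVP in the gas phase on the Z-alkene path, 39.1 kcal/mol, is lower than that on the E-alkene path, 42.7 kcal/mol. The blind forecast of 3.5 kcal/mol for the gap by which the E-alkene path would lie below the other, both barriers taken in electronic energy above the reactant at its lowest located minimum at ωB97M-V/def2-TZVP//B3LYP-D3(BJ)/def2-SVP in the gas phase, came out 7.1 kcal/mol too large.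

The next bond to ask about at the two saddle points is C3-C1. By bond order is meant the Wiberg bond order in the IAO basis, at B3LYP-D3(BJ)/def2-SVP. C3-C1 stands at 44% of its change in bond order at the E-alkene transition state; C3-C1 stands at 49% of its change in bond order at the Z-alkene transition state. Placed along the reaction coordinate, the transition state is central in both paths.

The discussion can now set the two barriers side by side. The Z-alkene path is favoured over the E-alkene path, of the paths computed, and the barrier in electronic energy above the reactant at its lowest located minimum at ωB97M-V/def2-TZVP//B3LYP-D3(BJ)/def2-SVP in the gas phase of the Z-alkene path lies 3.6 kcal/mol below that of the E-alkene path. The method that supplied the geometries has its own pair of barriers: the barrier in electronic energy above the reactant at its lowest located minimum at B3LYP-D3(BJ)/def2-SVP in the gas phase on the Z-alkene path, 35.7 kcal/mol, is lower than that on the E-alkene path, 38.8 kcal/mol. The ring opening also has a reaction energy on each path, and the reaction energy in electronic energy between the separate, relaxed molecules of the two sides at ωB97M-V/def2-TZVP//B3LYP-D3(BJ)/def2-SVP in the gas phase on the E-alkene path, -7.7 kcal/mol, is lower than that on the Z-alkene path, -6.4 kcal/mol.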